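Let us put ourselves at the reactant end of the path, where every bond is still as drawn: `[H]/N=C(\C)C(O[CH3:5])[N+:7]#[C-:2]`. A central carbon carries three things: the imine carbon with its methyl group, an isocyanide group attached through N7, and a methoxy group whose carbon is C5. C2 is the terminal carbon of the isocyanide, drawn with a formal negative charge next to a positive N7. H5 is one of the hydrogens on C5.

On the other side of the board we write the product, `[H]/N=C(\C)C1O[CH2:5][CH:2]=[N:7]1`. Reading the two drawings against each other gives us the list of changes. C5-H5 breaks. C2-H5 forms. C5-C2 forms, and so a ring closes. We count the ring in the drawing: the central carbon, the oxygen, C5, C2 and N7, five atoms. In the drawing, the triple bond C2-N7 has become a double bond. In effect C2 slips in between C5 and H5, and at the saddle point the reacting atoms C5, H5 and C2 make a ring of three atoms.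

What do we want to learn as we walk along? How do the three bonds stand relative to one another at the transition state? Where on the path does that transition state lie? How high is it? And does the whole change come in one sweep or in separate episodes?

Two conventions for the board. On bonding, by bond order is meant the Wiberg bond order in the IAO basis, by charge the IAO charge. On energies, unless something else is named, an energy here is an electronic energy at B3LYP-D3(BJ)/def2-SVP in the gas phase, and a barrier is counted from the minimum at the reactant end of the path.

We go to a point in the middle of the stretch and look at the triangle: where is H5, between its old partner C5 and its new partner C2, and what separates the two carbons? In the calculation, at 51% of the stretch of the path in which the bonds change the electronic energy at B3LYP-D3(BJ)/def2-SVP in the gas phase is 50.9 kcal/mol above the minimum at the reactant end of the path, with C2-H5 at 1.15 Å (bond order 0.73), C5-C2 at 2.27 Å (0.50), C5-H5 at 1.70 Å (0.19).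

Next we ask for the summit itself. Here the transition state lies at 59% of the stretch of the path in which the bonds change, and judged by how far the bond changes have come, the transition state is late. For the hydrogen's two bonds, C5-H5 and C2-H5 are about equally far along at the transition state. For the ring-closing bond, at the transition state, C5-C2 is less advanced than C2-H5.

We walk on, beyond the summit, and keep an eye on the carbon-carbon distance, and on whether H5 still has anything to do with C5. The computed path shows that at 76% of the stretch of the path in which the bonds change the electronic energy at B3LYP-D3(BJ)/def2-SVP in the gas phase is 37.5 kcal/mol above the minimum at the reactant end of the path, with C2-H5 at 1.08 Å (bond order 0.93), C5-C2 at 2.11 Å (0.71), C5-H5 at 2.36 Å (0.00).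

As for episodes, along the path the bonds change in one stage.

That leaves the height. The path's own summit corresponds to a 54.5 kcal/mol barrier in electronic energy above the minimum at the reactant end of the path at B3LYP-D3(BJ)/def2-SVP in the gas phase. A single-point energy on the same geometries yields a 61.1 kcal/mol barrier in electronic energy above the minimum at the reactant end of the path at ωB97M-V/def2-TZVP//B3LYP-D3(BJ)/def2-SVP in the gas phase.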